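Let us start at the board with what the drawing gives us. Here is the cyano member: `C[SiH2:4][CH2:9][C@H:6](C#N)[F:1]>>C[SiH2:4][F:1].N#C[CH:6]=[CH2:9]`. Si4 carries a methyl group and two hydrogens, and it is bonded to the methylene carbon C9. Next along the chain stands C6, which carries one hydrogen, the fluorine F1 and the cyano group. Now the other member, `C[SiH2:4][CH2:9][C@@H:6]([F:1])c1ccoc1`: we take the cyano group off C6 and put a 3-furyl group in its place, and everything else stays as drawn. In both, Si4-F1 forms, Si4-C9 breaks and C6-F1 breaks in the same step, and C9-C6 rises to a double bond. So the group we changed sits directly on an atom that loses a bond, and next to C9. What comes away on the silicon side is the same molecule in both members, `C[SiH2]F`, and the alkene keeps the group, `C=CC#N` in the cyano case.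

The forecaster reasoned that C6 would carry positive character while the fluorine leaves. The forecaster expected the 3-furyl ring to donate into that carbon and the cyano group to pull density away from it. The forecaster concluded that the 3-furyl member should have the lower barrier and guessed a size for the gap between the two.

Unless the sentence names something else, read every energy as electronic energy at ωB97M-V/def2-TZVP on geometries from B3LYP-D3(BJ)/def2-SVP in the gas phase and every barrier as measured from the reactant at its lowest located minimum. The blind forecast that the 3-furyl member would have the lower barrier holds: the barrier in electronic energy above the reactant at its lowest located minimum at ωB97M-V/def2-TZVP//B3LYP-D3(BJ)/def2-SVP in the gas phase for the cyano member, 37.6 kcal/mol, is higher than that for the 3-furyl member, 30.6 kcal/mol. For the size of the gap, the blind forecast of 6.0 kcal/mol for the gap by which the 3-furyl member would lie below the other, both barriers taken in electronic energy above the reactant at its lowest located minimum at ωB97M-V/def2-TZVP//B3LYP-D3(BJ)/def2-SVP in the gas phase, came out 1.0 kcal/mol too small, which counts as a hit. From one member to the other, then, the barrier in electronic energy above the reactant at its lowest located minimum at ωB97M-V/def2-TZVP//B3LYP-D3(BJ)/def2-SVP in the gas phase of the cyano member lies 7.0 kcal/mol above that of the 3-furyl member.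

Now we stand at the transition states, and we need one convention for the bookkeeping: the bond orders are of Wiberg's kind, in the IAO basis, at B3LYP-D3(BJ)/def2-SVP. We begin at the atom that carries the changed group, with C6-F1. C6-F1 at the transition state of the 3-furyl member, 1.93 Å, is longer than that bond at the transition state of the cyano member, 1.79 Å, and the share of its change in bond order that C6-F1 has made at the transition state of the cyano member, 55%, is smaller than that at the transition state of the 3-furyl member, 66%. Then we look at Si4-C9, the bond that joins silicon to the methylene carbon. Si4-C9 at the transition state of the cyano member, 2.16 Å, is longer than that bond at the transition state of the 3-furyl member, 2.07 Å, and the share of its change in bond order that Si4-C9 has made at the transition state of the cyano member, 43%, is larger than that at the transition state of the 3-furyl member, 35%. That brings us to Si4-F1, the one bond of the three that forms. The share of its change in bond order that Si4-F1 has made at the transition state of the 3-furyl member, 50%, and that at the transition state of the cyano member, 52%, are about the same. Its lengths stand at Si4-F1 at 1.92 Å at the transition state of the cyano member and Si4-F1 at 1.89 Å at the transition state of the 3-furyl member.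

Now each member on its own. At the transition state of the 3-furyl member, C6-F1 is further along than Si4-C9, and at the transition state of the 3-furyl member, Si4-C9 is less advanced than Si4-F1. At the transition state of the cyano member, C6-F1 and Si4-F1 are about equally far along. Taking each path as a whole, the transition state is central in both members.

Where does the step end? The reaction energy in electronic energy between the separate, relaxed molecules of the two sides at ωB97M-V/def2-TZVP//B3LYP-D3(BJ)/def2-SVP in the gas phase for the 3-furyl member, -17.3 kcal/mol, is higher than that for the cyano member, -20.5 kcal/mol. We also have a second pair of barriers to set beside the first: the barrier in electronic energy above the reactant at its lowest located minimum at B3LYP-D3(BJ)/def2-SVP in the gas phase for the 3-furyl member, 31.4 kcal/mol, is lower than that for the cyano member, 37.8 kcal/mol.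

Does the C6-F1 distance at the transition state go along with the barrier in this pair?

In this pair the lower barrier in electronic energy above the reactant at its lowest located minimum at ωB97M-V/def2-TZVP//B3LYP-D3(BJ)/def2-SVP in the gas phase goes with the longer C6-F1 distance at the transition state.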